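Student: How high is the barrier of this step, and which of its many numbers should I call the barrier?

Tutor: Let us begin with the drawing: `CO[c:8]1o[cH:1][cH:4][cH:6]1.Fc1c(F)c(F)c(C[CH:7]=[O:5])c(F)c1F>>CO[C@@:8]12O[C@@H:1]([CH:4]=[CH:6]1)[O:5][C@@H:7]2Cc1c(F)c(F)c(F)c(F)c1F`. C8 in the ring of the first partner bears the methoxy group, while C1, the other carbon beside the ring oxygen, bears a hydrogen. C7 is the aldehyde carbon, double-bonded to O5, and a methylene group links it to the pentafluorophenyl ring. As drawn, from left to right, this step is a hetero-Diels-Alder reaction of a diene with a heterodienophile. Two bonds form, C8-C7 and C1-O5. C7-O5, C8-C6 and C4-C1 drop to single bonds and C6-C4 rises to a double bond. On this exo path the reacting atoms form a ring of six atoms.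

The forecaster mistakenly reasoned that the methoxy group would make C8 the nucleophilic end, which in this diene is in fact the far carbon, C1. It reasoned that the pentafluorophenyl group would make C7 more electrophilic. The forecaster expected these two effects to lower the barrier. It expected the lost ring stabilisation and a poor carbonyl partner to work against them. For the reaction energy, the forecaster reasoned that the two new bonds would pay for the two pi bonds given up. It guessed that the lost ring stabilisation would count against them, and it expected a step that releases energy on balance.

Now we need a convention. The level is ωB97M-V/def2-TZVP//B3LYP-D3(BJ)/def2-SVP in the gas phase, the energies are given in electronic energy and a barrier is counted from the separated molecules, unless something else is named. Our starting point is a barrier of 22.8 kcal/mol at ωB97M-V/def2-TZVP//B3LYP-D3(BJ)/def2-SVP in the gas phase, in electronic energy, above the separated molecules. The blind forecast of 21.0 kcal/mol for the barrier in electronic energy above the separated molecules at ωB97M-V/def2-TZVP//B3LYP-D3(BJ)/def2-SVP in the gas phase turned out 1.8 kcal/mol too low, which counts as a hit.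

Let us go through the kinds of energy at that same saddle point. The zero-point correction brings a barrier of 24.3 kcal/mol at ωB97M-V/def2-TZVP//B3LYP-D3(BJ)/def2-SVP in the gas phase, in electronic energy with zero-point energy, above the separated molecules. Enthalpy comes next, with a barrier of 23.5 kcal/mol at ωB97M-V/def2-TZVP//B3LYP-D3(BJ)/def2-SVP in the gas phase, in enthalpy, above the separated molecules. For free energy the calculation has a barrier of 39.0 kcal/mol at ωB97M-V/def2-TZVP//B3LYP-D3(BJ)/def2-SVP in the gas phase, in free energy (harmonic, 1 atm), above the separated molecules. Treating the low modes differently brings a barrier of 39.5 kcal/mol at ωB97M-V/def2-TZVP//B3LYP-D3(BJ)/def2-SVP in the gas phase, in free energy (low modes after Grimme, 1 atm), above the separated molecules. The standard state of a free energy for dissolved species is the reference concentration at which every species is counted. Changing that reference, with the low modes treated as before, brings a barrier of 37.6 kcal/mol at ωB97M-V/def2-TZVP//B3LYP-D3(BJ)/def2-SVP in the gas phase, in free energy (low modes after Grimme, 1 M), above the separated molecules.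

Now keep the geometries and change the level. The barrier in electronic energy above the separated molecules in the gas phase, always with the saddle point and the minima on both sides as optimised at B3LYP-D3(BJ)/def2-SVP, comes to 19.3 kcal/mol at B3LYP-D3(BJ)/def2-SVP, 19.2 kcal/mol at M06-2X/6-31G(d), 24.8 kcal/mol at M06-2X/def2-TZVP, 27.3 kcal/mol at ωB97X-D/def2-TZVP and 22.8 kcal/mol at ωB97M-V/def2-TZVP.

Solvent models come in last. At B3LYP-D3(BJ)/def2-SVP, in electronic energy, the SMD (solvation model based on density) continuum model of toluene in place of the gas phase raises the barrier, counted from the separated molecules, by 1.2 kcal/mol. With the other solvent, at B3LYP-D3(BJ)/def2-SVP, in electronic energy, the SMD (solvation model based on density) continuum model of acetonitrile in place of the gas phase raises the barrier, counted from the separated molecules, by 2.0 kcal/mol.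

Finally, where does the step lead? The path ends with a 2.1 kcal/mol reaction energy at ωB97M-V/def2-TZVP//B3LYP-D3(BJ)/def2-SVP in the gas phase, in electronic energy, between the minima at the two ends of the path. The step also has a -3.7 kcal/mol reaction energy at ωB97M-V/def2-TZVP//B3LYP-D3(BJ)/def2-SVP in the gas phase, in electronic energy, between the separate, relaxed molecules of the two sides. The blind forecast of -9.0 kcal/mol for the reaction energy in electronic energy between the separate, relaxed molecules of the two sides at ωB97M-V/def2-TZVP//B3LYP-D3(BJ)/def2-SVP in the gas phase turned out 5.3 kcal/mol too low.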